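I start with the bonds. The step: `CC[C:5](=[O:8])/[C:7](OC(C)=O)=[C:4](/C)[O:3][C:1](C)=O>>CC/[C:5]([O:8][C:1](C)=O)=[C:7](\OC(C)=O)[C:4](C)=[O:3]`. O8-C1 forms. O3-C1 breaks. So the acyl carbon C1, with its methyl group, leaves one oxygen and lands on the other. The chain between those two oxygens has to reorganise as well. C4-O3 rises to a double bond. O8-C5 drops to a single bond. C5-C7 rises to a double bond. C7-C4 drops to a single bond. I check the substituents next. C5 carries an ethyl group on both sides, C4 carries a methyl group, and C7 keeps its own acyloxy group. The step drawn here, read from left to right, is a 1,5-shift of an acyl group between the two oxygens of an enol ester of a 1,3-dicarbonyl compound.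

Now I fix the structures. The saddle point and the minima on both sides are optimised at B3LYP-D3(BJ)/def2-SVP. Every other level I take up is a single point on those structures. Two questions are open. How high is the barrier at the geometry's own level? How far does the number differ from level to level?

Unless something else is named, an energy here is an electronic energy at B3LYP-D3(BJ)/def2-SVP in the gas phase, and a barrier is counted from the reactant at its lowest located minimum. To pass from left to right, the molecule has to cross a barrier in electronic energy above the reactant at its lowest located minimum at B3LYP-D3(BJ)/def2-SVP in the gas phase that comes to 13.6 kcal/mol. For the two ends, the calculation finds a reaction energy in electronic energy between the separate, relaxed molecules of the two sides at B3LYP-D3(BJ)/def2-SVP in the gas phase that comes to 0.0 kcal/mol.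

I take the basis set next and keep the functional. The saddle point now stands at a barrier in electronic energy above the reactant at its lowest located minimum at B3LYP-D3(BJ)/6-31G(d)//B3LYP-D3(BJ)/def2-SVP in the gas phase that comes to 13.0 kcal/mol. The two ends are separated by a reaction energy in electronic energy between the separate, relaxed molecules of the two sides at B3LYP-D3(BJ)/6-31G(d)//B3LYP-D3(BJ)/def2-SVP in the gas phase that comes to -0.2 kcal/mol. Going from B3LYP-D3(BJ)/def2-SVP to B3LYP-D3(BJ)/6-31G(d)//B3LYP-D3(BJ)/def2-SVP, in electronic energy in the gas phase, moves the barrier, counted from the reactant at its lowest located minimum, by 0.6 kcal/mol, which counts as about the same.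

Now I go back to the first basis set and swap the functional. Here the step has a barrier in electronic energy above the reactant at its lowest located minimum at PBE0-D3(BJ)/def2-SVP//B3LYP-D3(BJ)/def2-SVP in the gas phase that comes to 14.0 kcal/mol. Its two ends show a reaction energy in electronic energy between the separate, relaxed molecules of the two sides at PBE0-D3(BJ)/def2-SVP//B3LYP-D3(BJ)/def2-SVP in the gas phase that comes to 0.3 kcal/mol. Going from B3LYP-D3(BJ)/def2-SVP to PBE0-D3(BJ)/def2-SVP//B3LYP-D3(BJ)/def2-SVP, in electronic energy in the gas phase, moves the barrier, counted from the reactant at its lowest located minimum, by 0.4 kcal/mol, which counts as about the same.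

One more functional remains, and I begin with the same basis set. The computed saddle point lies at a barrier in electronic energy above the reactant at its lowest located minimum at ωB97X-D/def2-SVP//B3LYP-D3(BJ)/def2-SVP in the gas phase that comes to 16.7 kcal/mol. I note a reaction energy in electronic energy between the separate, relaxed molecules of the two sides at ωB97X-D/def2-SVP//B3LYP-D3(BJ)/def2-SVP in the gas phase that comes to 0.2 kcal/mol. Going from B3LYP-D3(BJ)/def2-SVP to ωB97X-D/def2-SVP//B3LYP-D3(BJ)/def2-SVP, in electronic energy in the gas phase, raises the barrier, counted from the reactant at its lowest located minimum, by 3.0 kcal/mol.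

Last, I hold that functional and swap the basis set. The step then has a barrier in electronic energy above the reactant at its lowest located minimum at ωB97X-D/6-311+G(d,p)//B3LYP-D3(BJ)/def2-SVP in the gas phase that comes to 15.9 kcal/mol. For its ends I note a reaction energy in electronic energy between the separate, relaxed molecules of the two sides at ωB97X-D/6-311+G(d,p)//B3LYP-D3(BJ)/def2-SVP in the gas phase that comes to 0.1 kcal/mol. Going from B3LYP-D3(BJ)/def2-SVP to ωB97X-D/6-311+G(d,p)//B3LYP-D3(BJ)/def2-SVP, in electronic energy in the gas phase, raises the barrier, counted from the reactant at its lowest located minimum, by 2.3 kcal/mol.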